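The tert-butyl member: `CC(C)(C)/[CH:3]=[CH:4]\[CH2:5][SiH3:9]>>CC(C)(C)[C@@H:3]([CH:4]=[CH2:5])[SiH3:9]`

The phenyl member: `c1ccc(/[CH:3]=[CH:4]\[CH2:5][SiH3:9])cc1>>c1ccc([C@H:3]([SiH3:9])[CH:4]=[CH2:5])cc1`

The two reactions shown share their class: either one, taken from left to right as drawn, is a 1,3-silyl shift of an allylsilane.

One swap separates the two drawings: a tert-butyl group in the tert-butyl member, a phenyl group in the phenyl member. The atom labels are the same in both, so one account covers the pair. Left-hand side: an allylsilane built on a three-carbon chain, with the double bond between C3 and C4, and C5 a methylene carrying the silyl group through Si9. Right-hand side: the silyl group stands on C3, the double bond lies between C4 and C5, and C5 is a terminal methylene. Bonds: the right-hand side has the Si9-C3 bond, which the left-hand side lacks, and the Si9-C5 bond is gone. C4-C3 drops to a single bond. C5-C4 rises to a double bond. The changed group stands directly on C3, an atom whose bonds change, on both sides of each reaction. On the left-hand side C3 is a double-bonded carbon, two atoms along the chain from C5, the carbon holding silicon. On the right-hand side C3 holds silicon itself, with C4, one hydrogen and the changed group as its other neighbours.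

Reaction energies are ranked with their signs, the more negative being the lower, and not ranked at 1.0 kcal/mol or less apart; reactants and products keep their gas-phase structures, and the solvent model is applied to these in a single-point calculation; either member's reaction energy is a difference between the reactant and the product, each at its lowest located minimum: right-hand side less left-hand side; only the medium changes; the reaction energies stay electronic and at B3LYP-D3(BJ)/def2-SVP.

In the gas phase the reaction energy of the tert-butyl member is 1.0 kcal/mol and that of the phenyl member 4.8 kcal/mol; the tert-butyl member's reaction energy is the lower of the two, by 3.8 kcal/mol.

In a conductor-like polarizable continuum model of toluene the tert-butyl member shows a reaction energy of 1.0 kcal/mol, the phenyl member one of 4.9 kcal/mol, so that the tert-butyl member lies 3.9 kcal/mol lower.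

On paper, the phenyl member's reaction forwards and the tert-butyl member's backwards add up to an exchange, whose energy is the phenyl member's reaction energy less the tert-butyl member's.

The shifts from the gas phase to the conductor-like model of toluene are 0.0 kcal/mol (the tert-butyl member) and +0.1 kcal/mol (the phenyl member); the difference reads +3.8 kcal/mol in the gas phase and +3.9 kcal/mol in the conductor-like model of toluene and so changes by 0.1 kcal/mol.

In this class, where 241 pairs of 183 reactions are counted, by size, reaction energies shift by 0.1 kcal/mol in the median and differences change by 0.1 kcal/mol; eight in ten differences change by no more than 0.3 kcal/mol; for the 133 pairs that can be ranked in the gas phase, the ranking in the conductor-like model of toluene is the same in 127, reversed in none and too close to call in 6; that count includes this pair.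

For a pair of the class that was not counted, the difference in the conductor-like model of toluene can be put equal to the one in the gas phase, a rule that is off by 0.3 kcal/mol or less eight times out of ten; of the 133 ranked pairs the ranking survives in 127; here the difference is no steadier than a single reaction energy, whose median shift is 0.1 kcal/mol against 0.1 kcal/mol; the counts compare one setting with the other and give no verdict on the continuum model.

For this pair the rule is off by 0.1 kcal/mol, a miss within the 0.3 kcal/mol that covers eight pairs in ten; the tert-butyl member stays the lower member, in the gas phase and in the conductor-like model of toluene.

How often such an estimate holds was counted on some computed cases of the class; for further cases it may hold less often.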